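In `O=[C:6]=[CH2:5].C[Si](C)(C)C=[C:3]=[O:4]>>C[Si](C)(C)/C=[C:3]1/[CH2:5][C:6](=O)[O:4]1`, the two bonds that form are C5-C3 and C6-O4, while C5-C6 drops to a single bond and C3-O4 drops to a single bond.

As drawn, from left to right, this step is a [2+2] cycloaddition of two ketenes to a 4-alkylidene beta-lactone (the diketene type).

What are the two molecules? On the left stands the plain ketene, `[CH2:5]=[C:6]=O`: C5 is a methylene end bearing two hydrogens, doubly bonded to C6, and C6 is doubly bonded in turn to an oxygen that carries no label. Its partner is trimethylsilylketene, `C[Si](C)(C)C=[C:3]=[O:4]`: C3 is doubly bonded to O4 and also doubly bonded to an unlabelled carbon, which bears one hydrogen and the trimethylsilyl group.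

Which double bond of each ketene takes part? Each molecule has two, and each gives up one of them. In the plain ketene it is the carbon-carbon double bond, C5-C6, and the carbon-oxygen double bond at C6 stays as drawn. In the silyl ketene it is the other way round: the carbon-oxygen double bond, C3-O4, is the one involved, and the carbon-carbon double bond at C3 stays as drawn.

What is new in the product, `C[Si](C)(C)/C=[C:3]1/[CH2:5][C:6](=O)[O:4]1`? It has a four-membered ring of C3, C5, C6 and O4. C3 now bears C5, O4 and the exocyclic double bond to the silyl-bearing carbon. C6 now bears C5, O4 and its carbonyl oxygen, which makes the ring a lactone. C5 is a methylene group between C3 and C6.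

Barriers from the separated molecules, in electronic energy, in the gas phase, on geometries optimised at B3LYP-D3(BJ)/def2-SVP.

This step's barrier reads 25.6 kcal/mol at B3LYP-D3(BJ)/def2-SVP and 27.7 kcal/mol at B3LYP-D3(BJ)/def2-TZVP, a move by +2.1 kcal/mol.

The class's own record, 266 steps computed alike: a median move of +2.5 kcal/mol, eight of ten from +1.2 kcal/mol to +3.4 kcal/mol: this step lies inside that span.

The barrier at B3LYP-D3(BJ)/def2-SVP with the class's median added came within 1.3 kcal/mol of the barrier at B3LYP-D3(BJ)/def2-TZVP in eight of ten or more of these steps: allow for as much on a next step of the class.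

Tried on this step: 28.1 kcal/mol expected, 27.7 kcal/mol found at B3LYP-D3(BJ)/def2-TZVP: off by 0.4 kcal/mol, inside the allowance.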